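`N[c:7]1[nH][cH:5][cH:3][cH:8]1`

Which bonds have to be made and broken between C7, C5, C3 and C8 in `N[c:7]1[nH][cH:5][cH:3][cH:8]1>>N[C@:7]12N[C@H:5]1[CH:3]=[CH:8]2`? This step is classed by the bonds that change in it: a carbon-carbon bond forms, an aromatic carbon-carbon bond becomes a double bond, two aromatic carbon-carbon bonds become single bonds and two aromatic carbon-nitrogen bonds become single bonds; the other members are steps that start from one molecule, taken from two public data sets and computed anew, that share this pattern. Of a structure only the changing bonds, and which of them have an atom in common, decide on membership; 9 non-hydrogen atoms is the largest member's size.

What is the molecule at the start? It is an aminopyrrole, a five-membered ring of four carbon atoms and one nitrogen atom, and that nitrogen carries a hydrogen. The ring runs from C7 through C8, C3 and C5 back to the nitrogen, so C7 and C5 are the two carbons bonded to it. C7 carries the amino group and no hydrogen; C8, C3 and C5 carry one hydrogen each.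

Which bond is new? C7 and C5 have no bond between them in the reactant, and C7-C5 forms. No bond breaks as drawn, and the step starts and ends with one molecule.

What becomes of the carbon chain from C7 to C5? C7-C8 drops to a single bond, C3-C5 drops to a single bond, and C8-C3 rises to a double bond.

What does the product hold that the reactant lacks? C7-C5 closes two rings that share that bond: a three-membered ring with the nitrogen and a four-membered ring through C8 and C3. C7 now bears the amino group, the nitrogen, C5 and C8; C5 bears a hydrogen, the nitrogen, C7 and C3. C8 and C3 each bear a hydrogen and share the double bond.

Both barriers count from the minimum at the reactant end of the path, at B3LYP-D3(BJ)/def2-SVP, with geometries and harmonic frequencies of that level, as an ideal gas at 298.15 K and 1 atm; in this class one molecule passes through the saddle point. To the electronic barrier are added the changes in zero-point energy and thermal enthalpy and the entropy term, which is minus the temperature times the change in entropy. This step's barrier: 92.6 kcal/mol in electronic energy, 89.9 kcal/mol in free energy; the correction is -2.7 kcal/mol. 58 steps of the class are counted: their median correction is -1.8 kcal/mol, and four of five run from -2.8 kcal/mol to -0.9 kcal/mol; this step's correction lies inside that range. A margin of 1.0 kcal/mol around the electronic barrier less 1.8 kcal/mol took in at least four in five of these steps: keep it for a further step. Here: 92.6 kcal/mol less 1.8 kcal/mol leaves 90.8 kcal/mol, against 89.9 kcal/mol computed: 0.9 kcal/mol apart, inside the margin.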